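Which bonds have to be made and broken, and between which labelled atoms, in this reaction: `C[C@H:1]1[CH:6]=[C:2](c2ncco2)[CH2:7][C:3]1=[O:8]>>C/[CH:1]=[CH:6]\[C:2](c1ncco1)=[CH2:7].[C-:3]#[O+:8]`? The step drawn here, read from left to right, is a cheletropic loss of carbon monoxide from a cyclic ketone to a diene.

Start with what you have on the left. The reactant is a five-membered ring of C1, C6, C2, C7 and C3, and C3 is the ketone carbon, double-bonded to O8. What does each ring atom carry? C1 bears a methyl group and a hydrogen, and it is the one stereocentre of the molecule. C6 bears a hydrogen and shares the ring's double bond with C2. C2 carries an oxazole ring, attached through the oxazole carbon that lies between its nitrogen and its oxygen. C7 is a methylene group between C2 and C3.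

Now, what breaks? Two bonds break, C1-C3 and C7-C3, and these are the two bonds that hold C3 in the ring. Are you left with a ring? No: the five-membered ring is gone, and C3 leaves with O8 as a separate molecule. What about the remaining atoms? Four other bonds change their order. C1-C6 rises to a double bond, and C1 keeps its methyl group and one hydrogen, with the methyl group drawn cis to C2 across that bond. C2-C7 rises to a double bond, and C7 is now a methylene end. C6-C2 drops to a single bond, and it links the two double bonds of the diene, with the oxazole ring still on C2. C3-O8, drawn double in the ketone, is drawn triple in carbon monoxide, with a formal negative charge on C3 and a formal positive charge on O8.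

The geometries come from B3LYP-D3(BJ)/def2-SVP; the barriers, electronic energies in the gas phase, count from the reactant at its lowest located minimum. This step's barrier is 58.1 kcal/mol at B3LYP/def2-SVP and 56.6 kcal/mol at B3LYP-D3(BJ)/def2-SVP: it moves by -1.5 kcal/mol. Its class, 378 steps computed alike, has a median of -1.1 kcal/mol for that change, with eight of ten from -1.8 kcal/mol to -0.6 kcal/mol: this step lies inside that span. In eight of ten or more of these steps the class's median, added to the barrier at B3LYP/def2-SVP, gave the barrier at B3LYP-D3(BJ)/def2-SVP to within 0.7 kcal/mol: on a next step of the class computed alike allow for that much. This step's own sum, 57.0 kcal/mol, misses its barrier at B3LYP-D3(BJ)/def2-SVP by 0.4 kcal/mol: within the allowance.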